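`CCC[C:1]#[N+:2][S-:4].O=C[CH:6]=[CH2:7]>>CCC[C:1]1=[N:2][S:4][CH2:7][C@H:6]1C=O`

`Fc1ccccc1[C:1]#[N+:2][S-:4].O=C[CH:6]=[CH2:7]>>O=C[C@@H:6]1[C:1](c2ccccc2F)=[N:2][S:4][CH2:7]1`

Taken from left to right as drawn, the one reaction is a 1,3-dipolar cycloaddition of a nitrile sulfide to an alkene and so is the other.

One group separates the two drawings: the propyl member carries a propyl group on C1, and the 2-fluorophenyl member carries a 2-fluorophenyl group on that same carbon. The left-hand side of each reaction has two separate molecules. One is the nitrile sulfide, the chain C1, N2, S4, drawn with a triple bond between C1 and N2, a positive charge on N2 and a negative charge on S4. The other is the alkene, the same molecule in both reactions, with a double bond between C6 and C7 and an aldehyde group on C6. The right-hand side of each has one molecule, a five-membered ring of C1, N2, S4, C7 and C6, with no charges drawn. C1-C6 and S4-C7 are the new bonds. C6-C7 drops to a single bond, and C1-N2 is a double bond on this side. No bond is gone outright. On both sides the changed group stands directly on C1, an atom whose bonds change. In the 2-fluorophenyl group, the fluorine stands further off, on the ring carbon next to the one bonded to C1.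

Gas phase and electronic energy are common to the four reaction energies; the four numbers rest on the structures optimised at B3LYP-D3(BJ)/def2-SVP; right-hand side less left-hand side, taken between the separate, relaxed molecules of the two sides: that is either member's reaction energy; reaction energies are ranked with their signs, the more negative being the lower, and not ranked at 1.0 kcal/mol or less apart.

The reaction energies at B3LYP-D3(BJ)/def2-SVP are -40.1 kcal/mol (the propyl member) and -41.9 kcal/mol (the 2-fluorophenyl member); the two differ by 1.8 kcal/mol, with the 2-fluorophenyl member the lower.

For the reaction energy at B3LYP-D3(BJ)/def2-TZVP the calculation returns -36.3 kcal/mol for the propyl member and -37.4 kcal/mol for the 2-fluorophenyl member, so that the 2-fluorophenyl member lies 1.1 kcal/mol lower.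

The 2-fluorophenyl member's reaction energy less the propyl member's equals the energy of an exchange on paper, in which the 2-fluorophenyl member's reaction runs forwards and the propyl member's backwards.

Putting B3LYP-D3(BJ)/def2-TZVP in place of B3LYP-D3(BJ)/def2-SVP shifts the propyl member's reaction energy by +3.8 kcal/mol and the 2-fluorophenyl member's by +4.5 kcal/mol: the difference goes from -1.8 kcal/mol to -1.1 kcal/mol, a change of 0.7 kcal/mol.

In this class, where 1,131 pairs of 621 reactions are counted, signs aside, the median is 3.6 kcal/mol for a reaction energy's shift and 0.5 kcal/mol for a difference's change, and 1.1 kcal/mol bounds the change in eight pairs out of ten; a lower member can be named at B3LYP-D3(BJ)/def2-SVP in 879 pairs: at B3LYP-D3(BJ)/def2-TZVP the same member is lower in 820, the other in none, and the call is too close in 59; this pair is part of that count.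

Looking ahead to the next pair of this class, the difference at B3LYP-D3(BJ)/def2-TZVP can be put equal to the one at B3LYP-D3(BJ)/def2-SVP, a rule that is off by 1.1 kcal/mol or less eight times out of ten; the lower member stays the lower in 820 of 879 pairs that can be ranked; the 0.5 kcal/mol of a difference compares with 3.6 kcal/mol for a reaction energy on its own: at least double; agreement between the two settings is counted; the accuracy of either level is a separate matter.

Held against that rule, this pair's difference changes by 0.7 kcal/mol, within the rule's 1.1 kcal/mol; the 2-fluorophenyl member stays the lower member, at B3LYP-D3(BJ)/def2-SVP and at B3LYP-D3(BJ)/def2-TZVP.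

How often such an estimate holds was counted on some computed cases of the class; for further cases it may hold less often.

On the same geometries the more reliable ωB97M-V/def2-TZVP gives reaction energies of -46.7 kcal/mol for the propyl member and -49.4 kcal/mol for the 2-fluorophenyl member.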